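Start with what hangs on the reacting atoms. In the diazo partner `COC(=O)[CH:4]=[N+:8]=[N-:5]`, C4 carries one hydrogen and the methyl ester group, and it is joined to N8, the middle nitrogen, which is drawn with a positive charge. N5 is the end nitrogen and is drawn with a negative charge. In the alkene partner `COC[CH:1]=[CH2:2]`, C1 carries the methoxymethyl group and one hydrogen, while C2 is a plain methylene end.

The product `COC[C@H:1]1[C@@H:4](C(=O)OC)[N:8]=[N:5][CH2:2]1` is a ring of five atoms as drawn: C1, C4, N8, N5 and C2. Two bonds form. C4-C1 is the new bond between the ester-bearing carbon and the substituted alkene carbon. N5-C2 is the new bond between the end nitrogen and the methylene end. Within the old frameworks, C4-N8 drops to a single bond and C1-C2 drops to a single bond. The two nitrogens stay joined by a double bond in the drawing. The formal charges of the diazo group are gone in the product. The ester group and the methoxymethyl group end up on neighbouring ring carbons.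

That leaves several things the drawings cannot tell. How long are the two new bonds at given points of the path, and what does each point cost in energy? Where on the path does the transition state lie? Do the carbon-carbon bond and the nitrogen-carbon bond change together or one after the other? How high is the barrier?

Two conventions come ahead of any number. For the energies, barriers are counted from the complex of the two partners; unless something else is named they are given in electronic energy, in the gas phase, at B3LYP-D3(BJ)/def2-SVP. For the bonding, the bond orders are of Wiberg's kind, in the IAO basis and the charges are IAO charges.

Now walk the path from the reactant end, watching the two gaps that have to close: from C4 across to C1, and from N5 across to C2. In the calculation, 4% into the stretch of the path in which the bonds change, the electronic energy at B3LYP-D3(BJ)/def2-SVP in the gas phase stands at 8.9 kcal/mol above the complex of the two partners; C4-C1 is 2.67 Å long (bond order 0.06), N5-C2 is 2.55 Å long (0.06).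

The next place to look is the middle of the stretch, with the same two distances and their bond orders side by side. There, 50% into that stretch the energy stands at 19.0 kcal/mol; C4-C1 is 2.17 Å long (bond order 0.45), N5-C2 is 2.10 Å long (0.46).

Where is the top of the hill relative to these two points? According to the computed path, the transition state lies at 43% of the stretch of the path in which the bonds change.

What does the top cost? The saddle point, in which the reacting atoms form a ring of five atoms, comes with a barrier of 19.6 kcal/mol in electronic energy above the complex of the two partners at B3LYP-D3(BJ)/def2-SVP in the gas phase. Re-evaluating the energy on the same geometries gives a barrier of 22.8 kcal/mol in electronic energy above the complex of the two partners at ωB97M-V/def2-TZVP//B3LYP-D3(BJ)/def2-SVP in the gas phase.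

The question of sequence remains, one bond being made to carbon and the other to nitrogen. On that point the calculation finds that along the path C4-C1 and N5-C2 change together.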